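`CO[C:6](=[CH2:8])[CH-:7][N+:4](C)=[CH2:9]>>CO[C:6]1=[CH:7][N:4](C)[CH2:9][CH2:8]1`

`CC(C)(C)O[C:6](=[CH2:8])[CH-:7][N+:4](C)=[CH2:9]>>CC(C)(C)O[C:6]1=[CH:7][N:4](C)[CH2:9][CH2:8]1`

As drawn, from left to right, either reaction is a 1,5-electrocyclisation of a C-vinyl azomethine ylide.

What stays the same in the methoxy member and the tert-butoxy member is the chain C8, C6, C7, N4, C9 and the methyl group on N4. In each reactant C8 is a methylene end, double-bonded to C6. C7 carries one hydrogen and the formal negative charge. N4 carries the formal positive charge and a double bond to C9, the other methylene end. Both reactions join the two ends of the chain: C9-C8 forms, and it is the one new bond. N4-C9 drops to a single bond, C6-C8 drops to a single bond, and C7-C6 rises to a double bond. No bond breaks outright. The one change between the members is the group on C6, attached through its oxygen: a methoxy group in the methoxy member, a tert-butoxy group in the tert-butoxy member. C6 neither gains nor loses a bond to another atom; it stands next to C8, an end of the new bond. Each product is a neutral five-membered ring holding one nitrogen. The ring runs N4, C9, C8, C6, C7, and the changed group stays on C6.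

Each structure is the one optimised in the gas phase, and the solvent model is laid on it by a single point; the two barriers have one kind of zero: the reactant at its lowest located minimum; no lower barrier is named where the two lie within 1.0 kcal/mol; all barriers here are electronic energies from one level, B3LYP-D3(BJ)/def2-SVP.

For the methoxy member the barrier in the gas phase is 13.2 kcal/mol, for the tert-butoxy member it is 10.1 kcal/mol; the tert-butoxy member's is the lower by 3.1 kcal/mol.

In a conductor-like polarizable continuum model of acetonitrile the calculation gives 12.5 kcal/mol for the methoxy member and 10.7 kcal/mol for the tert-butoxy member; the tert-butoxy member's is the lower by 1.8 kcal/mol.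

With the change of medium the methoxy member's barrier moves by -0.7 kcal/mol and the tert-butoxy member's by +0.6 kcal/mol: the gap (the tert-butoxy member's barrier less the methoxy member's) goes from -3.1 kcal/mol to -1.8 kcal/mol and so moves by 1.3 kcal/mol.

For the 123 pairs counted in this class, which 79 reactions make up, 0.3 kcal/mol is the median size of a barrier's move and 0.2 kcal/mol that of a gap's; eight of ten gaps move by 1.0 kcal/mol or less; of the 61 pairs whose gap is called in the gas phase, the order is kept in the conductor-like model of acetonitrile by 44, turned round by none and too close to call for 17; the count holds this pair too.

Should a further pair of this class come up, carry the gap over from the gas phase to the conductor-like model of acetonitrile unchanged and allow 1.0 kcal/mol, which covers eight cases of ten; the barriers themselves move somewhat further: 0.3 kcal/mol in the median against 0.2 kcal/mol, less than twice as far; none of these numbers says how accurate the continuum model is.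

For this pair the gap's move is 1.3 kcal/mol: beyond the 1.0 kcal/mol of eight in ten; and the order stands: the lower barrier is the tert-butoxy member's in the gas phase and in the conductor-like model of acetonitrile.

How often such an estimate holds was counted on some computed cases of the class; for further cases it may hold less often.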